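`C=[C:5]([CH:9]=O)/[C:8](N)=[C:2](\C)N`

A ring of four atoms, C2, C8, C5 and C9, stands at the saddle point of this step, and every bond that changes lies in it. The reaction as drawn is `C=[C:5]([CH:9]=O)/[C:8](N)=[C:2](\C)N>>C=[C:5]=[C:8](N)[C:2](C)(N)[CH:9]=O`. What changes in this step is this: a carbon-carbon bond forms, a carbon-carbon bond breaks, a carbon-carbon single bond becomes a double bond and a carbon-carbon double bond becomes a single bond; the class of this step holds steps that start from one molecule, taken from two public data sets and computed anew, that share one pattern of such changes with it. Membership goes by the changing bonds and by which of them share an atom, not by what else the molecule bears; the largest member has 10 non-hydrogen atoms.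

What is the starting molecule? It is an open-chain diene. C5 is double-bonded to a terminal methylene carbon and bears a formyl group, whose carbon is C9. A single bond joins C5 to C8. C8 bears an amino group and is double-bonded to C2, which bears a methyl group and a second amino group.

Which bonds change, and between which atoms? The formyl carbon C9 is the atom that changes partners: C5-C9 breaks, and C2-C9 forms as the new bond. Along the chain, C8-C5 rises to a double bond, and C8-C2 drops to a single bond.

What is new in the product? The product `C=[C:5]=[C:8](N)[C:2](C)(N)[CH:9]=O` is an allene, with C5 double-bonded to both the methylene carbon and C8, and with no group of its own. C2 is now a saturated carbon with four single bonds, bearing the formyl group, the methyl group and its amino group, and joined to C8, which bears the other amino group.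

The two barriers are taken from the minimum at the reactant end of the path; one level serves throughout, B3LYP-D3(BJ)/def2-SVP in the gas phase, for geometries and harmonic frequencies too; in this class one molecule passes through the saddle point. A barrier with zero-point energy is the electronic barrier plus the change in the energy that vibrations retain at absolute zero. This step's barrier goes from 50.9 kcal/mol in electronic energy to 49.4 kcal/mol with zero-point energy: by -1.5 kcal/mol. The class is counted over 812 steps: their median correction is -2.6 kcal/mol, and four in five of them fall between -3.5 kcal/mol and -1.4 kcal/mol; the step told here lies inside that range. An estimate for a further step of the class: its electronic barrier with 2.6 kcal/mol taken off, give or take 1.2 kcal/mol; at least four counted steps in five bear that out. Here: 50.9 kcal/mol less 2.6 kcal/mol leaves 48.3 kcal/mol, against 49.4 kcal/mol computed: 1.1 kcal/mol apart, inside the margin.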